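`C/[CH:4]=[C:6](\C#N)[O:9][B:2](C)C.[CH2:5]=[O:8]`

The ring of atoms in which the bonds change has six members, B2, O9, C6, C4, C5 and O8, and the step as drawn is `C/[CH:4]=[C:6](\C#N)[O:9][B:2](C)C.[CH2:5]=[O:8]>>C[C@H:4]([C:6](C#N)=[O:9])[CH2:5][O:8][B:2](C)C`. The step drawn here, read from left to right, is an aldol addition of a boron enolate to an aldehyde over a ring of six in which boron passes from the enolate's oxygen to the aldehyde's.

The left side holds two molecules. One is the boron enolate `C/[CH:4]=[C:6](\C#N)[O:9][B:2](C)C`, with its carbon-carbon double bond between C4 and C6 and its boron on O9. The other is formaldehyde, `[CH2:5]=[O:8]`, whose carbonyl group is made up of C5 and O8. A cyano group sits on C6, a methyl group on C4, and two methyl groups on B2. The right side holds one molecule, `C[B:2](C)[O:8][CH2:5][C@H:4](C)[C:6](=[O:9])C#N`. Two bonds form: C4-C5, which joins the two carbon skeletons, and B2-O8, which puts boron on the aldehyde's oxygen. One bond breaks: O9-B2 is lost. C6-O9 rises to a double bond, and the product's carbonyl group stands at C6. C4-C6 drops to a single bond, and O8-C5 drops to a single bond too. On the product side C4 is a stereocentre, drawn with a defined configuration, and C5 is a methylene group between C4 and O8.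

Everything here is at B3LYP-D3(BJ)/def2-SVP in the gas phase, the geometries and harmonic frequencies too; the class is one in which two molecules become one; both reaction energies are taken between the separate, relaxed molecules of the two sides, the reactant side's energy being taken off the product side's; 298.15 K, every species an ideal gas at 1 atm; the entropy term means minus the temperature times the entropy of the product side less that of the reactant side, so lost entropy shows as a plus. For this step the calculation gives a reaction energy of -28.8 kcal/mol in electronic energy and of -13.5 kcal/mol in free energy: its correction is +15.3 kcal/mol. +11.8 kcal/mol is the entropy term by itself: two freely moving molecules have become one, which trades translation and rotation for vibration; the remaining +3.5 kcal/mol of the correction comes from zero-point energy and thermal enthalpy. Leaving the class aside and counting all 30,148 computed steps in which two molecules become one, none larger than 28 non-hydrogen atoms, the corrections have +18.1 kcal/mol as their median, and four in five of them lie from +16.0 kcal/mol to +19.8 kcal/mol; where no class is known, the rule by the count of molecules serves: add 18.1 kcal/mol to the electronic reaction energy and keep a margin of 2.1 kcal/mol. The margin is too narrow for some kinds of joining, though, whose correction is only about 15 kcal/mol. For the 70 steps counted in this class alone the correction has a median of +16.3 kcal/mol and spans +15.0 kcal/mol to +16.9 kcal/mol in four cases of five; this step's own correction lies inside that range. To estimate the reaction energy in free energy of a further step of this class, add 16.3 kcal/mol to its electronic reaction energy and allow a margin of 1.3 kcal/mol, that range's farthest reach from its median, which covers at least four in five of the counted steps; what the margin covers is the correction's spread, not the error of a reaction energy. The rule by the count of molecules, worked on this step, gives -10.7 kcal/mol where the calculation has -13.5 kcal/mol: 2.8 kcal/mol apart, outside that rule's margin of 2.1 kcal/mol. By the class's median, -28.8 kcal/mol plus 16.3 kcal/mol, the estimate for this step is -12.5 kcal/mol: a gap of 1.0 kcal/mol to the computed -13.5 kcal/mol, inside the class's margin of 1.3 kcal/mol; on this step the class's rule is the closer of the two.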